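Two bonds have to form in `C[C:4]#[N+:9][O-:3].C[N:5]=[CH2:2]>>C[C:4]1=[N:9][O:3][CH2:2][N:5]1C`: C4-N5 and O3-C2. None of the drawn bonds breaks outright. C4-N9, triple as drawn, is double in the product, and N5-C2 drops to a single bond. N9-O3 is drawn single on both sides, which leaves open whether anything happens to it on the way.

The step drawn here, read from left to right, is a 1,3-dipolar cycloaddition of a nitrile oxide to an imine.

Partner A is `C[C:4]#[N+:9][O-:3]`, which bears O3, C4 and N9, and partner B is `[CH2:2]=[N:5]C`, which bears C2 and N5. A methyl group stands on C4 and another on N5, while C2 is a methylene end. O3 carries the formal negative charge and N9 the formal positive one. The product ring has five atoms: C4, N9, O3, C2 and N5.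

Does an intermediate lie between the two sides, or does one passage lead across? The path has a single stage.

Do the two new bonds then start to change at one moment? To follow them along the path, note that the charges are IAO charges and the bond orders are of Wiberg's kind, in the IAO basis, at B3LYP-D3(BJ)/def2-SVP. Along the path C4-N5 changes before O3-C2.

How long are the new bonds at the saddle point? The optimised structure has lengths of 2.03 Å for C4-N5 and 2.39 Å for O3-C2 at the transition state. The finished ring has C4-N5 at 1.39 Å at the product end of the path and O3-C2 at 1.41 Å.

How far has each new bond come in terms of bond order? C4-N5 stands at 30% of its change in bond order at the transition state, and O3-C2 stands at 19% of its change in bond order. On average the two forming bonds stand at 25% of their change in bond order. Where does that place the saddle point between the two ends? This is an early transition state.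

And the bonds already present in the two partners? At the same point they carry a bond order of 2.10 for C4-N9 at the transition state, a bond order of 1.74 for N5-C2 and a bond order of 1.35 for N9-O3.

Does charge shift on the two atoms of C4-N5? The carbon has 0.00 e on C4 at the reactant end of the path and then 0.08 e on C4 at the transition state. The nitrogen has -0.26 e on N5 at the reactant end of the path and then -0.23 e on N5 at the transition state.

What does it cost to bend each partner into shape? For the energies from here on, energies are given in electronic energy at ωB97M-V/def2-TZVP//B3LYP-D3(BJ)/def2-SVP in the gas phase and a barrier is counted from the separated molecules, unless something else is named. Partner A takes 19.8 kcal/mol of electronic energy to distort partner A into its transition-state shape at B3LYP-D3(BJ)/def2-SVP in the gas phase. Partner B takes 1.4 kcal/mol of electronic energy to distort partner B into its transition-state shape at B3LYP-D3(BJ)/def2-SVP in the gas phase. Once both are bent, the calculation finds an electronic interaction energy of -13.0 kcal/mol between the two distorted partners at the transition state at B3LYP-D3(BJ)/def2-SVP in the gas phase.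

How high is the barrier of the whole step? The computed answer is a barrier that comes to 11.8 kcal/mol in electronic energy above the separated molecules at ωB97M-V/def2-TZVP//B3LYP-D3(BJ)/def2-SVP in the gas phase.

Where does the step end, once the ring is closed and relaxed? It ends with a -46.0 kcal/mol reaction energy in electronic energy between the separate, relaxed molecules of the two sides at ωB97M-V/def2-TZVP//B3LYP-D3(BJ)/def2-SVP in the gas phase.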